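Student: When people quote "the barrier" for this step, which number do they mean?

Tutor: Start with the bonds that have to be made and broken, read off the drawing `C[SiH:5](C)[CH2:8]/[CH:6]=[CH:4]/c1ccccc1Cl>>C[SiH:5](C)[C@@H:4](c1ccccc1Cl)[CH:6]=[CH2:8]`. Si5-C4 forms and Si5-C8 breaks. Go through the drawing atom by atom. In the reactant, Si5 carries two methyl groups and one hydrogen and stands on C8, a methylene end. C8 is joined to C6, and C6 is double-bonded to C4, which bears the chlorinated benzene ring. In the product, Si5 stands on C4, and C8 has become the end of a terminal double bond. Along the way, C8-C6 rises to a double bond and C6-C4 drops to a single bond. Silicon has crossed the three-carbon chain from one end to the other.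

The step drawn here, read from left to right, is a 1,3-silyl shift of an allylsilane.

That gives us several questions. How high is the climb to the saddle point? From which starting point is it counted? How far does the number move when the level of theory changes? And where does the step end in energy?

We need a convention before any number: barriers are counted from the reactant at its lowest located minimum; unless something else is named they are given in electronic energy, in the gas phase, at ωB97M-V/def2-TZVP//B3LYP-D3(BJ)/def2-SVP. The calculation finds a barrier of 46.9 kcal/mol in electronic energy above the reactant at its lowest located minimum at ωB97M-V/def2-TZVP//B3LYP-D3(BJ)/def2-SVP in the gas phase.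

Now take the starting point of the count. The minimum at the reactant end of the path is a zero of its own. Counted from there, the step has a barrier of 46.9 kcal/mol in electronic energy above the minimum at the reactant end of the path at ωB97M-V/def2-TZVP//B3LYP-D3(BJ)/def2-SVP in the gas phase.

What happens when the geometries stay and the level changes? The barrier in electronic energy above the reactant at its lowest located minimum in the gas phase, always with the saddle point and the minima on both sides as optimised at B3LYP-D3(BJ)/def2-SVP, comes to 46.4 kcal/mol at B3LYP-D3(BJ)/def2-SVP, 50.3 kcal/mol at B3LYP/6-31G(d), 45.2 kcal/mol at M06-2X/def2-TZVP, 44.7 kcal/mol at PBE0-D3(BJ)/def2-SVP and 46.9 kcal/mol at ωB97M-V/def2-TZVP.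

Each of these levels also has a shift against the level at which the geometries were optimised. Set against B3LYP-D3(BJ)/def2-SVP, B3LYP/6-31G(d)//B3LYP-D3(BJ)/def2-SVP raises the barrier, counted from the reactant at its lowest located minimum, by 4.0 kcal/mol, both in electronic energy in the gas phase. Next in line, set against B3LYP-D3(BJ)/def2-SVP, M06-2X/def2-TZVP//B3LYP-D3(BJ)/def2-SVP lowers the barrier, counted from the reactant at its lowest located minimum, by 1.1 kcal/mol, both in electronic energy in the gas phase. Then, set against B3LYP-D3(BJ)/def2-SVP, PBE0-D3(BJ)/def2-SVP//B3LYP-D3(BJ)/def2-SVP lowers the barrier, counted from the reactant at its lowest located minimum, by 1.7 kcal/mol, both in electronic energy in the gas phase.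

Student: And where does the step lead?

Tutor: It leads to the product drawn on the right. The step has a reaction energy of 4.6 kcal/mol in electronic energy between the minima at the two ends of the path at B3LYP-D3(BJ)/def2-SVP in the gas phase. It shows a reaction energy of 3.6 kcal/mol in electronic energy between the minima at the two ends of the path at ωB97M-V/def2-TZVP//B3LYP-D3(BJ)/def2-SVP in the gas phase.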